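How close does the tert-butyl radical have to stand to the methylene carbon of this substrate at the saddle point? The step as drawn is `C1C2=C([C@H]3C(=O)[C:8]([C@@H](C2)C3)=[CH2:1])[C@@]2(C)[C@@H](C(C)(C)CC[C@@H]2O)C1.C[C:9](C)C>>CC1([C@H]2CCC3=C([C@@]2([C@H](CC1)O)C)[C@@H]1C[C@H](C3)[C:8](C1=O)[CH2:1][C:9](C)(C)C)C`. What happens here is an attack of a carbon radical on the unsubstituted end of an alkene that bears a carbonyl group.

Begin with the structures. C1 is the methylene end of the alkene: it carries two hydrogens and its double bond to C8. C8 is a ring carbon, bonded on one side to the ketone carbonyl carbon and on the other to a ring carbon bearing one hydrogen. C9 is the radical centre of the tert-butyl radical and bears three methyl groups. One bond forms, C1-C9, and C1-C8 becomes a single bond. Nothing breaks as drawn. In the product the radical centre is drawn on C8, right beside the carbonyl group, and C1 is a methylene link between C8 and C9.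

Two questions are open. How long is the new bond at the saddle point, and how much has the double bond stretched there? The calculation shows C1-C9 of length 2.41 Å at the transition state and C1-C8 at 1.34 Å at the saddle point. The alkene of the substrate has C1-C8 of length 1.33 Å at the reactant end. On the other side stand C1-C8 at 1.48 Å at the product end of the path and C1-C9 at 1.55 Å at the product end.

Now the energies: barriers start from the two partners' complex, in gas-phase free energy (low modes treated after Grimme, 298 K, 1 atm). OrbMol v2 (a neural network potential) provided the structures and energies. How high is the climb to this transition state? This addition has a barrier of 2.4 kcal/mol. And where does the step finish? The calculation assigns it a -26.1 kcal/mol reaction energy, between the minima at either end. A single arrangement and conformer of the partners was followed, and a lower one may exist. The potential imitates ωB97M-V/def2-TZVPD.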